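`CC(=O)O[C:2]1=[CH:6][C@H:5](C)[S:8](=O)(=O)[CH2:3]1>>CC(=O)O[C:2](/[CH:6]=[CH:5]/C)=[CH2:3].O=[S:8]=O`

`CC(=O)OC[C:2]1=[CH:6][C@H:5](C)[S:8](=O)(=O)[CH2:3]1>>CC(=O)OC[C:2](/[CH:6]=[CH:5]/C)=[CH2:3].O=[S:8]=O`

The two reactions shown share their class: either one, taken from left to right as drawn, is a cheletropic loss of sulfur dioxide from a 3-sulfolene to a diene.

The single change is one methylene carbon, present in the acetoxymethyl member and absent from the acetoxy member. On the left of each reaction stands one molecule, a five-membered ring with a sulfur atom that carries two oxygens. On the right stand two molecules, an open-chain diene and sulfur dioxide. The same bonds change in both members. C5-S8 breaks and C3-S8 breaks, and these are the two bonds that are gone on the right, with S8 keeping its two oxygens as sulfur dioxide. The four carbons C3, C2, C6 and C5 now run as a chain with C3 as its methylene end. C5-C6 rises to a double bond, C2-C3 rises to a double bond, and C6-C2 drops to a single bond. In the acetoxy member the ester oxygen is bonded directly to C2 on both sides, which puts the group on an atom whose bonds change. In the acetoxymethyl member the methylene carbon is the atom bonded to C2 on both sides, and the ester oxygen stands one atom further off.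

One definition serves both members: right-hand side less left-hand side, taken between the separate, relaxed molecules of the two sides; lower means further towards the negative; at 1.0 kcal/mol or less apart, two reaction energies are too close to call; the four numbers rest on the structures optimised at B3LYP-D3(BJ)/def2-SVP; the reaction energies compared are electronic ones, for the gas phase.

At B3LYP/def2-SVP the reaction energy of the acetoxy member is -1.2 kcal/mol and that of the acetoxymethyl member 1.0 kcal/mol, so that the acetoxy member lies 2.2 kcal/mol lower.

Taken at B3LYP-D3(BJ)/def2-SVP, the reaction energy is 6.9 kcal/mol in the acetoxy member's case and 8.8 kcal/mol in the acetoxymethyl member's; the acetoxy member's reaction energy is the lower of the two, by 1.9 kcal/mol.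

The difference, the acetoxymethyl member's reaction energy less the acetoxy member's, is what a formal exchange would cost or give: the acetoxymethyl member's reaction forwards together with the acetoxy member's backwards.

The shifts from B3LYP/def2-SVP to B3LYP-D3(BJ)/def2-SVP are +8.1 kcal/mol (the acetoxy member) and +7.8 kcal/mol (the acetoxymethyl member); the difference was +2.2 kcal/mol and becomes +1.9 kcal/mol: a change of 0.3 kcal/mol.

For this class the count runs over 438 pairs, which draw on 294 reactions: a reaction energy shifts by 7.8 kcal/mol in the median, a difference by 0.4 kcal/mol (sizes only); eight in ten differences change by 1.1 kcal/mol at most; a lower member can be named at B3LYP/def2-SVP in 334 pairs: at B3LYP-D3(BJ)/def2-SVP the same member is lower in 312, the other in none, and the call is too close in 22; the pairs counted for the class include this pair.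

On a further pair from this class, carry the difference at B3LYP/def2-SVP over unchanged; eight times out of ten the difference at B3LYP-D3(BJ)/def2-SVP lies within 1.1 kcal/mol of that; in 312 of the 334 ranked pairs the lower member stays the same; single reaction energies are shifted at least twice as much, 7.8 kcal/mol against 0.4 kcal/mol in the median; whether either level is right in itself, these counts do not say.

Held against that rule, this pair's difference changes by 0.3 kcal/mol, within the rule's 1.1 kcal/mol; at B3LYP/def2-SVP as at B3LYP-D3(BJ)/def2-SVP, the lower reaction energy belongs to the acetoxy member.

How often such an estimate holds was counted on some computed cases of the class; for further cases it may hold less often.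

On the same geometries the more reliable ωB97M-V/def2-TZVP gives reaction energies of +17.0 kcal/mol for the acetoxy member and +17.7 kcal/mol for the acetoxymethyl member. By those values the two reaction energies are too close to rank.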